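`[cH:7]1[cH:11][cH:6][n:8][n:2][cH:10]1.C/[CH:1]=[CH:9]/C=O>>C[C@H:1]1[C@@H:6]2[CH:11]=[CH:7][C@@H:10]([N:2]=[N:8]2)[C@@H:9]1C=O`

`[cH:7]1[cH:11][cH:6][n:8][n:2][cH:10]1.C/[CH:1]=[CH:9]/Sc1ccccc1>>C[C@@H:1]1[C@H:6]2[CH:11]=[CH:7][C@H:10]([N:2]=[N:8]2)[C@H:9]1Sc1ccccc1`

The two reactions shown share their class: either one, taken from left to right as drawn, is a Diels-Alder reaction of an azine with an alkene or allene.

One group separates the two structures: the formyl member carries a formyl group on C9, and the phenylthio member carries a phenylthio group there, bound to C9 through its sulfur. On the left-hand side of each reaction stand two molecules: the six-membered ring with the neighbouring nitrogens N2 and N8 and the carbons C6, C11, C7 and C10, and an open-chain alkene with the double bond C1-C9 and a methyl group on C1. On the right-hand side stands one molecule. It has two bonds that the left-hand side lacks: C6-C1 and C10-C9. No bond is lost outright as drawn. The double bond C1-C9 drops to a single bond. In the former six-membered ring, N8-N2 rises to a double bond and C7-C11 rises to a double bond, while C6-N8, N2-C10, C11-C6 and C7-C10 each drop to a single bond. C6 and C10 are now bridgeheads, joined by three bridges of two atoms each: C1 and C9, C11 and C7, N8 and N2. The changed group stands on C9 on both sides: on the left on one end of the double bond, on the right on a bridge carbon bonded to C10, so directly on an atom whose bonds change.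

What is compared throughout is the electronic reaction energy in the gas phase; at neither level is a structure relaxed again: reactants and products stand as optimised at B3LYP-D3(BJ)/def2-SVP; lower means more negative or less positive, and a lower member is named only where the two differ by more than 1.0 kcal/mol; both reaction energies are defined alike: the difference between the separate, relaxed molecules of the two sides, with the left-hand side subtracted.

At B3LYP/def2-SVP, 6.0 kcal/mol is computed as the reaction energy of the formyl member, 4.2 kcal/mol as that of the phenylthio member, so that the phenylthio member lies 1.8 kcal/mol lower.

The reaction energies at B3LYP-D3(BJ)/def2-SVP are -3.6 kcal/mol (the formyl member) and -7.0 kcal/mol (the phenylthio member); the two differ by 3.4 kcal/mol, with the phenylthio member the lower.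

The phenylthio member's reaction energy less the formyl member's equals the energy of an exchange on paper, in which the phenylthio member's reaction runs forwards and the formyl member's backwards.

From B3LYP/def2-SVP to B3LYP-D3(BJ)/def2-SVP, -9.6 kcal/mol is the shift of the formyl member's reaction energy and -11.2 kcal/mol that of the phenylthio member's; the difference was -1.8 kcal/mol and becomes -3.4 kcal/mol: a change of 1.6 kcal/mol.

Within the class (319 counted pairs from 277 reactions), the median sizes are 10.3 kcal/mol for the shift of a reaction energy and 1.0 kcal/mol for the change of a difference; in eight pairs out of ten the change stays at 2.0 kcal/mol or less; of 261 pairs with a lower member at B3LYP/def2-SVP, that member is still the lower at B3LYP-D3(BJ)/def2-SVP in 209, the other one in 1, and the call is too close in 51; this pair is one of the pairs counted for the class.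

In the case of one more pair from this class, no correction is applied: the difference at B3LYP/def2-SVP is taken over at B3LYP-D3(BJ)/def2-SVP, and eight times out of ten that misses by 2.0 kcal/mol or less; the ranking is kept in 209 of 261 ranked pairs; for a single reaction energy the median shift is 10.3 kcal/mol: at least twice a difference's 1.0 kcal/mol; the accuracy of either level is not what these counts test.

Held against that rule, this pair's difference changes by 1.6 kcal/mol, within the rule's 2.0 kcal/mol; the ranking is the same both times: the phenylthio member lies lower at B3LYP/def2-SVP and at B3LYP-D3(BJ)/def2-SVP.

How often such an estimate holds was counted on some computed cases of the class; for further cases it may hold less often.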